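On seeing `O/[C:1]([N:3]=[CH2:2])=[CH:7]/[NH:4][CH3:6]>>[H]/[O+]=[C:1]([N:3]([CH2-:2])[CH3:6])/[CH:7]=[N:4]/[H]`, the forecaster thought of a methyl group moving between two nitrogens. The methyl carbon C6 is bound to N4 in the reactant and to N3 in the product, and C1 and C7 link the two nitrogens. C6-N4 breaks and C6-N3 forms. N4-C7 and the bond from C1 to the oxygen rise to double bonds, C1-C7 drops to a single bond and C2-N3 drops to a single bond. The drawn product has a negative charge on C2 and a positive charge on the oxygen.

The forecaster reasoned that moving an alkyl group would be costly. It thought the methyl carbon would have to turn inside out on the way across. The ring closed at the crossing point should pinch the nitrogen-carbon-nitrogen angle away from a straight line, and that should add to the cost. The forecaster judged the drawn product unfavourable, with a bare carbanion and a charged oxygen. It concluded that so uphill a step should place the transition state late, close to the product in geometry. The forecaster expected C6-N3 to be fairly short at that point. C6-N4 should be somewhat longer, and both should stay beyond a normal single bond. It reasoned that these costs would fix the height of the barrier.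

Now to the computed path, and to the geometry a synthetic chemist checks first. The optimised saddle point has a single imaginary frequency of 528i cm-1. Of the stretching of the two forming and breaking bonds in the imaginary mode, C6-N4 makes up 63%.

Take the bond that has to go. The reactant has a C6-N4 distance of 1.45 Å at the reactant end of the path. The saddle point has a C6-N4 distance of 2.24 Å at the transition state. The forecast of 2.15 Å for C6-N4 is 0.09 Å shorter than the calculated value and counts as a hit.

On the receiving nitrogen, the saddle point has a C6-N3 distance of 2.17 Å. The forecast of 2.05 Å for C6-N3 is 0.12 Å shorter than the calculated value and counts as a hit. The product has a C6-N3 distance of 1.47 Å at the product end of the path.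

Next comes the question of how far the electrons have moved. Bond orders are Wiberg bond orders in the IAO basis and charges are IAO charges. The two bonds to the methyl carbon carry a bond order of 0.38 for C6-N3 at the transition state and a bond order of 0.38 for C6-N4. Along the chain the saddle point shows a bond order of 1.61 for C2-N3, a bond order of 1.58 for N4-C7 and a bond order of 1.27 for C1-C7. On the receiving nitrogen the charge runs from -0.27 e on N3 at the reactant end of the path to -0.12 e on N3 at the transition state. The nitrogen giving up the methyl group runs from -0.29 e on N4 at the reactant end of the path to -0.42 e on N4 at the transition state.

In terms of progress, C6-N3 has covered 38% of the way to its product bond order, and C6-N4 has covered 63% of the way to its product bond order. On average the two forming and breaking bonds stand at 51% of their change in bond order. The blind forecast that the transition state would be late does not hold: this is a central transition state. Along the path C6-N3 lags behind C6-N4. Along the path the bonds change in one stage.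

That leaves the cost of the step. What follows is electronic energy at B3LYP-D3(BJ)/def2-SVP in the gas phase wherever nothing else is named, with each barrier counted from the minimum at the reactant end of the path. For the step as a whole the calculation gives a reaction energy of 21.9 kcal/mol in electronic energy between the minima at the two ends of the path at B3LYP-D3(BJ)/def2-SVP in the gas phase. Crossing the saddle point takes a barrier in electronic energy above the minimum at the reactant end of the path at B3LYP-D3(BJ)/def2-SVP in the gas phase that comes to 74.3 kcal/mol. The blind forecast of 56.0 kcal/mol for the barrier in electronic energy above the minimum at the reactant end of the path at B3LYP-D3(BJ)/def2-SVP in the gas phase lies 18.3 kcal/mol under the calculated value.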